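In `C[CH:9](N)[N:8]=[C:3]=N`, C9 carries a methyl group, an amino group and one hydrogen, and its fourth bond goes to N8. N8 is double-bonded to C3, and the other double bond of C3 goes to a nitrogen that bears one hydrogen. In `C=[CH:4]C`, C4 is the middle carbon of the double bond: it carries a methyl group, H4 and the methylene end.

What has to change between the two sides? The step is drawn as `C[CH:9](N)[N:8]=[C:3]=N.C=[CH:4]C>>[H]/N=[C:3](\[NH:8][C:4](=C)C)[CH:9](C)N`. C9-C3 forms, N8-H4 forms and N8-C4 forms. C9-N8 breaks and C4-H4 breaks. N8-C3 drops to a single bond. That makes three bonds formed and two broken.

Which atom is bound to what on the right? C9, with its methyl group, amino group and hydrogen, now stands on C3. N8 is bound to C3, the former H4 and C4. C4 keeps its methyl group and its double bond to the methylene end.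

How high is the barrier for this change? The saddle point and the minima on both sides were optimised at B3LYP-D3(BJ)/def2-SVP in the gas phase, and every other level here is a single point on those geometries. What follows is electronic energy at B3LYP-D3(BJ)/def2-SVP in the gas phase wherever nothing else is named, with each barrier counted from the separated molecules. For the optimised saddle point, the calculation finds a barrier in electronic energy above the separated molecules at B3LYP-D3(BJ)/def2-SVP in the gas phase that comes to 68.6 kcal/mol.

How far does that number differ from level to level? The next level keeps the basis set of the optimisation, so the question goes to B3LYP/def2-SVP. On those geometries, the calculation yields a barrier in electronic energy above the separated molecules at B3LYP/def2-SVP//B3LYP-D3(BJ)/def2-SVP in the gas phase that comes to 74.3 kcal/mol. In electronic energy in the gas phase, the change from B3LYP-D3(BJ)/def2-SVP to B3LYP/def2-SVP//B3LYP-D3(BJ)/def2-SVP raises the barrier, counted from the separated molecules, by 5.7 kcal/mol.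

Two levels remain, and they share a basis set of their own. What does M06-2X/def2-TZVP give for this saddle point? The answer is a barrier in electronic energy above the separated molecules at M06-2X/def2-TZVP//B3LYP-D3(BJ)/def2-SVP in the gas phase that comes to 76.0 kcal/mol. In electronic energy in the gas phase, the change from B3LYP-D3(BJ)/def2-SVP to M06-2X/def2-TZVP//B3LYP-D3(BJ)/def2-SVP raises the barrier, counted from the separated molecules, by 7.4 kcal/mol.

And ωB97M-V/def2-TZVP? On the same geometries, the calculation delivers a barrier in electronic energy above the separated molecules at ωB97M-V/def2-TZVP//B3LYP-D3(BJ)/def2-SVP in the gas phase that comes to 74.3 kcal/mol. In electronic energy in the gas phase, the change from B3LYP-D3(BJ)/def2-SVP to ωB97M-V/def2-TZVP//B3LYP-D3(BJ)/def2-SVP raises the barrier, counted from the separated molecules, by 5.7 kcal/mol.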